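`C[C:1]1=[CH:5][S:7][C@H:6]1c1ccc([N+](=O)[O-])cc1>>C/[C:1]([CH:5]=[S:7])=[CH:6]\c1ccc([N+](=O)[O-])cc1`

`CC(C)O[C@@H:6]1[C:1](C)=[CH:5][S:7]1>>CC(C)O/[CH:6]=[C:1](\C)[CH:5]=[S:7]`

One class holds both reactions shown: taken from left to right as drawn, either one is a four-electron ring opening of a 2H-thiete.

The one change between the two structures is the group on C6: the 4-nitrophenyl member bears a 4-nitrophenyl ring there, joined to C6 through a ring carbon, and the isopropoxy member bears an isopropoxy group, joined to C6 through its oxygen. On the left-hand side of each reaction stands a four-membered ring made up of C1, C5, S7 and C6, with C1 and C5 joined by a double bond and C6 and S7 by a single bond. On the right-hand side stands an open chain running from S7 through C5 and C1 to C6. The bond changes are the same in both reactions. S7-C6 breaks, and the ring opens. S7-C5 rises to a double bond, and C1-C6 rises to a double bond. C5-C1 drops to a single bond. The varied group sits directly on C6 on both sides: on the left-hand side it is attached to one end of the bond that breaks, on the right-hand side to one end of the new C1-C6 double bond. In the 4-nitrophenyl member, the nitro group stands para to the ring carbon bound to C6.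

Right-hand side less left-hand side, taken between the reactant and the product, each at its lowest located minimum: that is either member's reaction energy; neither the kind of energy nor the medium changes: each number is an electronic reaction energy in the gas phase; the structures of reactants and products were optimised once, at B3LYP-D3(BJ)/def2-SVP, and both levels use them; lower means more negative or less positive, and a lower member is named only where the two differ by more than 1.0 kcal/mol.

At B3LYP/def2-SVP, -10.4 kcal/mol is computed as the reaction energy of the 4-nitrophenyl member, -16.8 kcal/mol as that of the isopropoxy member; the difference comes to 6.4 kcal/mol, and the lower value belongs to the isopropoxy member.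

At B3LYP-D3(BJ)/def2-SVP the 4-nitrophenyl member shows a reaction energy of -9.5 kcal/mol, the isopropoxy member one of -15.8 kcal/mol, so that the isopropoxy member lies 6.3 kcal/mol lower.

The difference, the isopropoxy member's reaction energy less the 4-nitrophenyl member's, is itself a reaction energy: that of a formal exchange, the isopropoxy member's reaction run forwards and the 4-nitrophenyl member's run backwards.

The shifts from B3LYP/def2-SVP to B3LYP-D3(BJ)/def2-SVP are +0.9 kcal/mol (the 4-nitrophenyl member) and +1.0 kcal/mol (the isopropoxy member); the difference reads -6.4 kcal/mol at B3LYP/def2-SVP and -6.3 kcal/mol at B3LYP-D3(BJ)/def2-SVP and so changes by 0.1 kcal/mol.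

For this class the count runs over 120 pairs, which draw on 97 reactions: this change of level shifts a reaction energy by 0.8 kcal/mol and the difference within a pair by 0.4 kcal/mol, median sizes; in eight pairs out of ten the difference changes by at most 0.7 kcal/mol; 81 pairs can be ranked at B3LYP/def2-SVP, and at B3LYP-D3(BJ)/def2-SVP the ranking is unchanged in 79, reversed in none and lost, as too close, in 2; the pairs counted for the class include this pair.

For one more pair from the class, no correction is applied: the difference at B3LYP/def2-SVP is taken over at B3LYP-D3(BJ)/def2-SVP, and eight times out of ten that misses by 0.7 kcal/mol or less; the lower member stays the lower in 79 of 81 pairs that can be ranked; for a single reaction energy the median shift is 0.8 kcal/mol: at least twice a difference's 0.4 kcal/mol; agreement between the two settings is counted; the accuracy of either level is a separate matter.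

Carried over unchanged, this pair's difference would be off by 0.1 kcal/mol, within the 0.7 kcal/mol allowed; the ranking is the same both times: the isopropoxy member lies lower at B3LYP/def2-SVP and at B3LYP-D3(BJ)/def2-SVP.

How often such an estimate holds was counted on some computed cases of the class; for further cases it may hold less often.

B3LYP-D3(BJ)/def2-SVP puts the reaction energies too low: on the same geometries ωB97M-V/def2-TZVP gives -2.1 kcal/mol for the 4-nitrophenyl member and -9.6 kcal/mol for the isopropoxy member.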